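Every bond stays in place on both sides of the step, and the start and the end are drawn alike. The carbonyl stays a carbonyl, the rings stay rings, and every substituent keeps its carbon. Look first at `c1(c(C)c(s[c:5]1[C:2](=[O:3])[N:1]1[CH2:4]CCC[CH2:6]1)-c1ccc(cc1)Cl)-c1ccc(cc1)S(=O)(N)=O`, case A, then at `n1c2c([CH2:10][N:7]([C:13]([c:12]3c(F)ccc[c:11]3F)=[O:9])[CH2:8]C2)oc1COc1cccc(c1)F`, case B. What moves in them? In each the step is a rotation about the bond from carbon to nitrogen of a tertiary amide. Read the axes side by side. In each, a carbonyl carbon carries an oxygen, an aromatic ring and a ring nitrogen, and that nitrogen holds two methylene carbons of its own ring. What differs there? In case A, C2 sits on C5 of a thiophene, whose neighbouring carbon bears a phenyl ring with a sulfonamide group; N1 belongs to a piperidine, with C4 and C6 as its methylene carbons. In case B, C13 sits on C12 of a phenyl ring with fluorine on both carbons beside C12, and N7 belongs to a ring fused to an oxazole, with C10 bonded to the oxazole and C8 bonded to a further methylene. The source of the coordinates and energies is OrbMol v2, which is a neural network potential.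

Now put your finger on O3. Which carbon keeps it company? The side of O3 of case A is held by C6 before the turn and by C4 after the turn. The drawing makes C6 and C4 of case A equivalent: the two ends differ only in how the rest is folded. The zero is the starting form, in gas-phase electronic energy. The turn demands a climb of 13.3 kcal/mol to the saddle point for case A. A single starting conformer stands behind each barrier. And the axis itself? Before the turn C2-N1 of case A is 1.36 Å, at the transition state 1.44 Å, after the turn 1.36 Å. The end of case A lies 2.9 kcal/mol above the start. What else moves? The group joined through C5-C2 of case A turns as well. OrbMol v2 imitates ωB97M-V/def2-TZVPD.

Pass now to the other drawing, where C10 and C8 carry different neighbours. Which carbon faces O9? C10 and C8 of case B trade places: C10 is on the side of O9 before the turn, C8 after the turn. The turn carries you over a saddle point 18.9 kcal/mol above the start for case B. How do the two ends compare? End minus start of case B is 0.3 kcal/mol, too little to call one the lower. One way over the top was found for each molecule, and others may exist. Follow the atoms through the turn. What does the axis do? C13-N7 of case B is 1.36 Å before the turn, 1.43 Å in the transition state and 1.36 Å after the turn. And the carbonyl? Before the turn C13-O9 of case B is 1.22 Å, at the transition state 1.20 Å, after the turn 1.22 Å. Where do the ring carbons go? At the transition state the dihedral angle O9-C13-N7-C8 of case B comes to 56°; it is about 180° before the turn and about 0° after the turn. The dihedral angle O9-C13-N7-C10 of case B goes from about 5° before the turn to -74° at the saddle point and to about -175° after the turn. What happens at the nitrogen? The sum of the three bond angles at N7 of case B goes from 360° before the turn to about 340° at the saddle point and to 360° after the turn. At the saddle point both groups on N7 of case B lean toward O9, one on each face of the carbonyl plane. Does the fluorinated ring stay still? C13-C12 of case B turns as well on the way. Before the turn the departure from flat about C13-C12 of case B is about 80°, at the saddle point about 40°, after the turn about 65°. These molecules differ in more than the groups beside the axis. Which of the two crosses at the cheaper price? Case A passes over a barrier 5.6 kcal/mol lower than that of case B.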